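The question is what barriers the four computed cycloaddition paths from `C=C/[CH:7]=[N+:5](/C)[O-:6]` and `C/[CH:1]=[CH:9]/C(F)(F)F` show, and how their transition states compare.

In the dipole, C7 carries a vinyl group and one hydrogen, the middle atom N5 carries a methyl group and a formal positive charge, and O6 carries a formal negative charge. In the alkene, C1 carries a methyl group and C9 carries a trifluoromethyl group. C7 and O6 are the two ends of the dipole and C1 and C9 are the two ends of the double bond, so each end of the one joins an end of the other and a ring of five atoms closes.

This can happen in two orientations. In one, `C=C/[CH:7]=[N+:5](/C)[O-:6].C/[CH:1]=[CH:9]/C(F)(F)F>>C=C[C@H:7]1[N:5](C)[O:6][C@H:9](C(F)(F)F)[C@H:1]1C`, C7-C1 forms and O6-C9 forms. In the other, `C=C/[CH:7]=[N+:5](/C)[O-:6].C/[CH:1]=[CH:9]/C(F)(F)F>>C=C[C@H:7]1[N:5](C)[O:6][C@H:1](C)[C@H:9]1C(F)(F)F`, C7-C9 forms and O6-C1 forms. In all four paths C7-N5 drops to a single bond and C1-C9 drops to a single bond.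

Each orientation goes by two names. The exo methyl-bearing carbon at carbon path and the endo methyl-bearing carbon at carbon path both make C7-C1 and O6-C9, and they end at `C=C[C@@H:7]1[C@H:1](C)[C@@H:9](C(F)(F)F)[O:6][N:5]1C` and `C=C[C@@H:7]1[C@@H:1](C)[C@H:9](C(F)(F)F)[O:6][N:5]1C`. Endo and exo go by the alkene's methyl group here, and not by its trifluoromethyl group. The exo methyl-bearing carbon at oxygen path and the endo methyl-bearing carbon at oxygen path both make C7-C9 and O6-C1, and they end at `C=C[C@H]1[C@H](C(F)(F)F)[C@@H](C)ON1C` and `C=C[C@@H]1[C@H](C(F)(F)F)[C@@H](C)ON1C`.

The bond orders are of Wiberg's kind, in the IAO basis and the charges are IAO charges, at B3LYP-D3(BJ)/def2-SVP. How far have the forming bonds come at each transition state, how high is each barrier, and how do the four transition states differ?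

Start with the orientation that joins C7 to C1, under its exo name. The two forming bonds have made 42% of their change in bond order on average at the transition state of the exo methyl-bearing carbon at carbon path, with a synchronicity of 0.98 at the transition state of the exo methyl-bearing carbon at carbon path. At the transition state of the exo methyl-bearing carbon at carbon path, C7-C1 and O6-C9 are about equally far along. Now take the orientation that joins C7 to C9, under its endo name. The two forming bonds have made 42% of their change in bond order on average at the transition state of the endo methyl-bearing carbon at oxygen path, with a synchronicity of 0.89 at the transition state of the endo methyl-bearing carbon at oxygen path. The same orientation has an exo name too. The two forming bonds have made 43% of their change in bond order on average at the transition state of the exo methyl-bearing carbon at oxygen path, with a synchronicity of 0.93 at the transition state of the exo methyl-bearing carbon at oxygen path. That leaves the orientation that joins C7 to C1, under its endo name. The two forming bonds have made 43% of their change in bond order on average at the transition state of the endo methyl-bearing carbon at carbon path, with a synchronicity of 0.95 at the transition state of the endo methyl-bearing carbon at carbon path. In the calculation, the transition state is central in all four paths.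

For the energies, here the level is ωB97M-V/def2-TZVP//B3LYP-D3(BJ)/def2-SVP in the gas phase, energies are told in electronic energy and a barrier is measured from the separated molecules, save where something else is named. The C7-C1 orientation under its exo name has a barrier on the exo methyl-bearing carbon at carbon path of 17.5 kcal/mol in electronic energy above the separated molecules at ωB97M-V/def2-TZVP//B3LYP-D3(BJ)/def2-SVP in the gas phase. The C7-C9 orientation under its endo name comes to a barrier on the endo methyl-bearing carbon at oxygen path of 15.7 kcal/mol in electronic energy above the separated molecules at ωB97M-V/def2-TZVP//B3LYP-D3(BJ)/def2-SVP in the gas phase. The same orientation under its exo name has a barrier on the exo methyl-bearing carbon at oxygen path of 11.2 kcal/mol in electronic energy above the separated molecules at ωB97M-V/def2-TZVP//B3LYP-D3(BJ)/def2-SVP in the gas phase. The C7-C1 orientation under its endo name shows a barrier on the endo methyl-bearing carbon at carbon path of 16.7 kcal/mol in electronic energy above the separated molecules at ωB97M-V/def2-TZVP//B3LYP-D3(BJ)/def2-SVP in the gas phase.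

For the pair that makes C7-C9 and O6-C1, the exo methyl-bearing carbon at oxygen path is favoured over the endo methyl-bearing carbon at oxygen path, of the paths computed. In numbers, going from the exo methyl-bearing carbon at oxygen path to the endo methyl-bearing carbon at oxygen path raises the barrier in electronic energy above the separated molecules at ωB97M-V/def2-TZVP//B3LYP-D3(BJ)/def2-SVP in the gas phase by 4.5 kcal/mol, from 11.2 kcal/mol to 15.7 kcal/mol. Across all four, the lowest barrier in electronic energy above the separated molecules at ωB97M-V/def2-TZVP//B3LYP-D3(BJ)/def2-SVP in the gas phase in the series is 11.2 kcal/mol, on the exo methyl-bearing carbon at oxygen path. The series spans a range of 6.3 kcal/mol between the lowest and the highest value of the barrier in electronic energy above the separated molecules at ωB97M-V/def2-TZVP//B3LYP-D3(BJ)/def2-SVP in the gas phase in the series. Between the two exo paths, the barrier in electronic energy above the separated molecules at ωB97M-V/def2-TZVP//B3LYP-D3(BJ)/def2-SVP in the gas phase on the exo methyl-bearing carbon at oxygen path, 11.2 kcal/mol, is lower than that on the exo methyl-bearing carbon at carbon path, 17.5 kcal/mol. Between the two endo paths, the barrier in electronic energy above the separated molecules at ωB97M-V/def2-TZVP//B3LYP-D3(BJ)/def2-SVP in the gas phase on the endo methyl-bearing carbon at oxygen path, 15.7 kcal/mol, and that on the endo methyl-bearing carbon at carbon path, 16.7 kcal/mol, are about the same.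

What charges do the transition states carry at the two alkene carbons? At C9, the carbon with the trifluoromethyl group, the paths that make O6-C9 have a charge of -0.13 e on C9 at the transition state of the exo methyl-bearing carbon at carbon path and a charge of -0.14 e on C9 at the transition state of the endo methyl-bearing carbon at carbon path. The paths that make C7-C9 have a charge of -0.28 e on C9 at the transition state of the endo methyl-bearing carbon at oxygen path and a charge of -0.26 e on C9 at the transition state of the exo methyl-bearing carbon at oxygen path. At C1, the carbon with the methyl group, the paths that make C7-C1 have a charge of -0.16 e on C1 at the transition state of the exo methyl-bearing carbon at carbon path and a charge of -0.15 e on C1 at the transition state of the endo methyl-bearing carbon at carbon path. The paths that make O6-C1 have a charge of -0.02 e on C1 at the transition state of the endo methyl-bearing carbon at oxygen path and a charge of -0.02 e on C1 at the transition state of the exo methyl-bearing carbon at oxygen path.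

How do the four products stand against the starting molecules? In rising order of the reaction energy in electronic energy between the separate, relaxed molecules of the two sides at ωB97M-V/def2-TZVP//B3LYP-D3(BJ)/def2-SVP in the gas phase: the exo methyl-bearing carbon at oxygen path, -31.6 kcal/mol, and the endo methyl-bearing carbon at carbon path, -31.1 kcal/mol, about the same; the endo methyl-bearing carbon at oxygen path, -29.8 kcal/mol, and the exo methyl-bearing carbon at carbon path, -29.7 kcal/mol, about the same.

The two paths of the C7-C9 orientation also have a barrier on the exo methyl-bearing carbon at oxygen path of 6.9 kcal/mol in electronic energy above the separated molecules at B3LYP-D3(BJ)/def2-SVP in the gas phase and a barrier on the endo methyl-bearing carbon at oxygen path of 10.8 kcal/mol in electronic energy above the separated molecules at B3LYP-D3(BJ)/def2-SVP in the gas phase.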